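Which bonds change in this step, and what barrier does it have in two kinds of calculation on the same geometries? Two methyl groups sit on boron and a furan ring sits on the carbonyl carbon in the reaction as drawn, `C[B:9](C)[CH2:8][C:5](c1ccco1)=[O:1]>>C[B:9](C)[O:1][C:5](c1ccco1)=[CH2:8]`. As drawn, from left to right, this step is a 1,3-shift of boron from carbon to oxygen in an alpha-boryl ketone. In the reactant, B9 has three neighbours: the two methyl carbons and C8. C8 is a methylene carbon with two hydrogens, and it links B9 to C5. C5 is the carbonyl carbon; it carries O1 by a double bond, C8 by a single bond, and the furan ring through the ring carbon next to the ring oxygen. That ring has five atoms, four carbons and one oxygen, and its oxygen is a different atom from O1. O1 is bonded to C5 alone, and three bonds separate it from B9 along the chain through C8 and C5. Reactant and product are isomers, and neither carries a formal charge. B9-O1 forms, and B9-C8 breaks. C8-C5 rises to a double bond, and C5-O1 drops to a single bond. The two methyl groups and the furan ring appear on both sides of the drawing with their bonds as they were. New in the product are the boron-oxygen bond and the carbon-carbon double bond: B9 now bears O1 and its two methyl groups, O1 links B9 to C5, and C8 is a terminal methylene carbon. The geometries come from B3LYP-D3(BJ)/def2-SVP; the barriers, electronic energies in the gas phase, count from the reactant at its lowest located minimum. +1.7 kcal/mol: by so much this step's barrier moves from B3LYP-D3(BJ)/def2-SVP, 10.2 kcal/mol, to B3LYP-D3(BJ)/def2-TZVP, 11.9 kcal/mol. Over 50 steps of the class, computed alike, that change has a median of +1.4 kcal/mol; its middle eight tenths run from +0.7 kcal/mol to +1.7 kcal/mol: this step lies at the upper edge of that span. The barrier at B3LYP-D3(BJ)/def2-SVP with the class's median added came within 0.7 kcal/mol of the barrier at B3LYP-D3(BJ)/def2-TZVP in eight of ten or more of these steps: allow for as much on a next step of the class. For this step too the sum came within the allowance: 11.6 kcal/mol, 0.3 kcal/mol from its barrier at B3LYP-D3(BJ)/def2-TZVP; with nothing added the two barriers lie 1.7 kcal/mol apart; this step is one of the 50 steps counted.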